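`C[N:2](C(N)O)[O:1][CH2:5]C`

Bonds to deal with: C5-N2 forms and C5-O1 breaks, in `C[N:2](C(N)O)[O:1][CH2:5]C>>C[N+:2](C(N)O)([O-:1])[CH2:5]C`. The steps classed with this one are steps that start from one molecule, taken from two public data sets and computed anew; they share one pattern of bonds with it: a carbon-nitrogen bond forms and a carbon-oxygen bond breaks. Membership goes by the changing bonds and by which of them share an atom, not by what else the molecule bears; the largest member has 10 non-hydrogen atoms.

The reactant is an open-chain molecule built around N2, a neutral nitrogen with three single bonds. One goes to a methyl group, one goes to O1, and one goes to a carbon that carries an amino group, a hydroxyl group and one hydrogen. O1 is the uncharged oxygen between N2 and C5, with two single bonds. C5 is a methylene carbon whose other neighbour is a methyl group; C5 and that methyl make up an ethyl group, and O1 with the ethyl group makes up an ethoxy group on N2. The two atoms that exchange C5 are bonded to each other: the ethyl group passes from O1 to its neighbour N2. The product is an amine oxide. The new C5-N2 bond gives N2 a fourth single bond and a formal plus charge, and O1, now bonded to N2 alone, bears a formal minus charge.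

Both barriers are electronic energies in the gas phase, counted from the minimum at the reactant end of the path, on geometries from B3LYP-D3(BJ)/def2-SVP. At M06-2X/def2-TZVP this step's barrier is 75.9 kcal/mol, at ωB97M-V/def2-TZVP 73.3 kcal/mol: a move by -2.6 kcal/mol. Among the 120 steps of its class computed alike the median move is -2.3 kcal/mol; between -3.1 kcal/mol and -0.2 kcal/mol lie eight of ten: this step lies inside that span. A next step of this class computed alike: its barrier at M06-2X/def2-TZVP plus the class's median, give or take 2.1 kcal/mol, is what to expect at ωB97M-V/def2-TZVP: it held in eight of ten or more of these steps. With nothing added this step's barriers at M06-2X/def2-TZVP and at ωB97M-V/def2-TZVP lie 2.6 kcal/mol apart; with the median added the sum reads 73.6 kcal/mol and misses by 0.3 kcal/mol: within the allowance. This step is one of the 120 steps counted.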